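`CO[c:6]1[cH:8][cH:1][cH:10]c(=O)[o:4]1.CS[C:2]#[CH:3]`

What changes along with the barrier when one group on the alkyne is varied in this addition to a ring?

The position that varies is the group on C2, and four groups are tried there: methylthio, trifluoromethyl, methyl and methoxy. The alkynes are `C#CSC`, `C#CC(F)(F)F`, `C#CC` and `C#COC`, and each one meets the same ring partner, `CO[c:6]1[cH:8][cH:1][cH:10]c(=O)[o:4]1`. The methylthio member, as drawn, is `CO[c:6]1[cH:8][cH:1][cH:10]c(=O)[o:4]1.CS[C:2]#[CH:3]>>CO[C@:6]12[CH:8]=[CH:1][C@H:10](C(=O)[O:4]1)[C:2](SC)=[CH:3]2`.

All four members share this bond change. Two bonds form, C10-C2 and C6-C3, and the drawing shows no bond breaking. C10 is the ring carbon joined to the carbonyl carbon, and C6 is the ring carbon that carries the ring's own methoxy group and O4. In the product, C6 and C10 are bridgeheads, linked through C8 and C1, through the carbonyl carbon and O4, and through C3 and C2. C1-C8 gains double-bond character, and C2 and C3, drawn with a triple bond in the alkyne, end with a double bond.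

What differs sits directly on a reacting atom: the group is attached to C2, the alkyne carbon that bonds to C10, while C3 keeps its hydrogen in every member. The members can be grouped by the atom joined to C2: sulfur in the methylthio member, oxygen in the methoxy member, carbon in the trifluoromethyl and methyl members.

Which quantity changes along with the barrier: the reaction energy, a distance at the transition state, or the progress of a new bond?

Throughout, the level is ωB97M-V/def2-TZVP//B3LYP-D3(BJ)/def2-SVP in the gas phase, the energies are given in electronic energy and a barrier is counted from the separated molecules, unless something else is named. For the four additions, in rising order of the barrier in electronic energy above the separated molecules at ωB97M-V/def2-TZVP//B3LYP-D3(BJ)/def2-SVP in the gas phase: the trifluoromethyl member, 20.2 kcal/mol; the methoxy member, 21.9 kcal/mol, and the methylthio member, 22.0 kcal/mol, about the same; the methyl member, 24.6 kcal/mol. Between them the members cover a range of 4.4 kcal/mol between the lowest and the highest value of the barrier in electronic energy above the separated molecules at ωB97M-V/def2-TZVP//B3LYP-D3(BJ)/def2-SVP in the gas phase in the series.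

Now the reaction energies. Across the same four additions, in rising order of the reaction energy in electronic energy between the separate, relaxed molecules of the two sides at ωB97M-V/def2-TZVP//B3LYP-D3(BJ)/def2-SVP in the gas phase: the methoxy member, -46.1 kcal/mol; the trifluoromethyl member, -41.6 kcal/mol; the methylthio member, -37.8 kcal/mol; the methyl member, -34.4 kcal/mol. Does the reaction energy go along with the barrier here?

Among the four members, in four of the five pairs that differ in both, the lower barrier in electronic energy above the separated molecules at ωB97M-V/def2-TZVP//B3LYP-D3(BJ)/def2-SVP in the gas phase goes with the lower reaction energy between the separate, relaxed molecules of the two sides, in the other one with the higher.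

The lengths of the new bonds at the saddle point come next. Taking two members at a time, C6-C3 at the transition state of the methylthio member, 2.10 Å, is shorter than C10-C2, 2.32 Å, and C6-C3 at the transition state of the methyl member, 2.11 Å, is shorter than C10-C2, 2.27 Å. For the remaining members, C10-C2 at the transition state of the trifluoromethyl member, 2.17 Å, is shorter than C6-C3, 2.27 Å, and C10-C2 at the transition state of the methoxy member, 2.20 Å, is shorter than C6-C3, 2.24 Å. Does the C10-C2 distance at the transition state go along with the barrier?

Among the four members, in three of the four pairs that differ in both, the lower barrier in electronic energy above the separated molecules at ωB97M-V/def2-TZVP//B3LYP-D3(BJ)/def2-SVP in the gas phase goes with the shorter C10-C2 distance at the transition state, in the other one with the longer; in one further pair the barrier differs though that distance does not.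

The other new bond comes next. Does the C6-C3 distance at the transition state go along with the barrier?

Among the four members, in every pair that differs in both, the lower barrier in electronic energy above the separated molecules at ωB97M-V/def2-TZVP//B3LYP-D3(BJ)/def2-SVP in the gas phase goes with the longer C6-C3 distance at the transition state; in two further pairs the barrier differs though that distance does not.

The last quantity is the progress of each new bond, and the bond orders are of Wiberg's kind, in the IAO basis, at B3LYP-D3(BJ)/def2-SVP. How far has C10-C2 come? In the calculation, C10-C2 has covered 30% of the way to its product bond order at the transition state of the methylthio member, and C10-C2 has covered 32% of the way to its product bond order at the transition state of the methyl member. For the remaining members, C10-C2 has covered 32% of the way to its product bond order at the transition state of the methoxy member, and C10-C2 has covered 35% of the way to its product bond order at the transition state of the trifluoromethyl member. And C6-C3? Here the members stand, in rising order of the share of its change in bond order that C6-C3 has made at the transition state: the trifluoromethyl member, 29%, and the methoxy member, 31%, about the same; the methyl member, 39%, and the methylthio member, 39%, about the same. The methoxy member has a fact of its own: C10-C2 and C6-C3 are about equally far along at the transition state of the methoxy member. On the position of the saddle point along the path, the transition state is early in all four members.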